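`[nH]1c2c(c(S(=O)(=O)[NH:2][C@H:8]3[CH2:4][N:5]([CH2:9][CH2:3][CH2:6]3)[C:1](=O)[CH:7]=C)c1C(=O)N)cc(Br)cc2`

The moving part is the ring C9-C3-C6-C8-C4-N5, completed by the bond N5-C9, in this molecule: `[nH]1c2c(c(S(=O)(=O)[NH:2][C@H:8]3[CH2:4][N:5]([CH2:9][CH2:3][CH2:6]3)[C:1](=O)[CH:7]=C)c1C(=O)N)cc(Br)cc2` N5 carries the acryloyl group through the carbonyl carbon C1, and C7 links C1 to the terminal alkene. C8 carries the sulfonamide nitrogen N2, and the sulfonyl group on N2 leads to a bromoindole bearing a carboxamide. No bond forms or breaks: this is a piperidine ring passing out of its chair. The ring sets out as a chair and ends as a twist-boat. In the chair, N2 on C8 is axial. Both energies and geometries come from a neural network potential named OrbMol v2.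

The forecaster began at N5, which carries the acryloyl group and was taken to sit nearly planar, conjugated with the carbonyl on C1, flattening the ring there and easing the torsional cost at the ring bonds to N5. On that reasoning, the half-chair-like transition state was placed a little below the usual carbocycle value. The sulfonamide on C8 was seen as bulky, and its axial place brought a contact with the axial hydrogen on C3, so the start was judged not the best possible chair. In the twist-boat, N2 was expected to move to a roughly pseudo-equatorial or isoclinal position, which removed that contact and lowered the end energy relative to the start by more than it lowered the barrier. Working the other way, the forecaster noted that in the gas phase the hydrogen on N2 could reach back to the oxygen on C1, a contact that might stabilize the start and be strained during the ring flex. The flexible sulfonamide arm was thought able to adjust and keep much of that contact, adding only a modest penalty. The bromoindole and its carboxamide, lying far away, were treated as spectators, and the twist-boat was placed above the start overall.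

The measure is gas-phase electronic energy, from the starting form. The path from the chair to the twist-boat crosses a barrier of 7.9 kcal/mol. A single initial conformer lies behind the barrier. The guess of 9.5 kcal/mol for the barrier turned out 1.6 kcal/mol too high. Counted from the start, the final form is 4.9 kcal/mol higher. On the end minus the start the forecaster gave 4.5 kcal/mol, which is 0.4 kcal/mol too low. The same profile gives 3.0 kcal/mol for the reverse step. The ring's puckering amplitude moves from 0.57 Å through 0.55 Å at the top of the barrier to 0.73 Å. The total of the bond angles around N5 goes from about 360° in the chair to 360° at the top of the barrier and to about 360° in the twist-boat. The departure from flat about C1-N5 is about 5° at the top of the barrier. The potential aims to copy ωB97M-V with def2-TZVPD. Whether this chair is the lower of the two was not computed. The step stops before the inverted chair, which was left out.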